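What happens to the bonds of this four-membered ring when it opens, and what barrier does the step have?

Start from the drawing, where an aryl group sits on one ring carbon: `CC(=O)c1ccc([C@H:3]2[CH2:7][CH:8]=[N:6]2)cc1>>CC(=O)c1ccc(/[CH:3]=[N:6]/[CH:8]=[CH2:7])cc1`. As drawn, from left to right, this step is a four-electron ring opening of a 1-azetine.

The reactant holds a four-membered ring of three carbons and one nitrogen. C3 is the ring carbon with the aryl group, and it also carries one hydrogen. It is the stereocentre of the molecule, drawn with a defined configuration. The aryl group is a benzene ring with an acetyl group para to C3. The two ring neighbours of C3 are C7 and N6. C7 is a methylene carbon, with two hydrogens and no other substituent, and it links C3 to C8. C8 carries one hydrogen and is joined to N6 by the double bond of the ring. N6 carries neither hydrogen nor substituent: its two bonds are the double bond to C8 and the single bond to C3. Neither side of the reaction has a formal charge.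

Each of the four ring bonds changes. C7-C3 breaks. C7-C8 rises to a double bond. N6-C3 rises to a double bond. C8-N6 drops to a single bond. No pair of atoms that was unbonded in the reactant becomes bonded, every hydrogen stays on its carbon, and the acetyl group and the benzene ring keep all their bonds as drawn.

The product is an open chain with two new double bonds: C3 now bears its hydrogen, the aryl group and a double bond to N6, and C7 is a methylene end doubly bonded to C8.

In this class one molecule passes through the saddle point; level, geometries and harmonic frequencies: B3LYP-D3(BJ)/def2-SVP; an ideal gas, 298.15 K, 1 atm; barriers count from the reactant at its lowest located minimum. A Gibbs free energy of activation adds to the electronic barrier the changes in zero-point energy, thermal enthalpy and, times minus the temperature, entropy. A correction of -1.2 kcal/mol leads from 26.2 kcal/mol in electronic energy to 25.0 kcal/mol in free energy. Four in five of 329 counted reactions of the class show a correction from -2.4 kcal/mol to -1.1 kcal/mol, median -1.6 kcal/mol; here it lies inside that range. Among these reactions a correction of -1.6 kcal/mol brought the electronic barrier to the one in free energy, within a margin of 0.8 kcal/mol, in at least four cases in five. For this reaction the median correction gives 24.6 kcal/mol, the computed barrier 25.0 kcal/mol: a gap of 0.4 kcal/mol, inside the margin.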